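`C[C@H:8](CC=O)[OH:5]`

The bonds to be made and broken, H8-H5, C8-H8, O5-H5 and C8-O5, are those of the labelled reaction `C[C@H:8](CC=O)[OH:5]>>C[C:8](CC=O)=[O:5].[H][H]`. Sorted by what happens to the bonds, this step stands with steps that start from one molecule, from two public data sets, recomputed alike, in which likewise a hydrogen-hydrogen bond forms, a carbon-hydrogen bond breaks, a hydrogen-oxygen bond breaks and a carbon-oxygen single bond becomes a double bond. The class takes in which changing bonds share an atom and leaves out all else in a structure; in size the members go up to 9 non-hydrogen atoms.

The reactant `C[C@@H:8]([OH:5])CC=O` is an open chain of four carbons, with an aldehyde group at one end and a methyl group at the other, and it carries no formal charge. C8 is a stereocentre as drawn, separated from the aldehyde carbon by one methylene, and it bears four different groups: the methyl group, that methylene, H8 and O5. O5 is the oxygen of a secondary alcohol, bonded to C8 and H5. H8 and H5 stand on neighbouring atoms, linked through C8-O5, in the one molecule that enters the step. C8-H8 breaks and O5-H5 breaks, H8-H5 forms, and both hydrogens leave as dihydrogen, `[H][H]`. C8-O5 rises to a double bond. At the saddle point C8, O5, H5 and H8 form a ring of four atoms. In the new molecule `C[C:8](=[O:5])CC=O`, C8 is a ketone carbon bearing the methyl group, the methylene and O5, and the chain holds two carbonyl groups with that methylene between them.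

Barriers from the minimum at the reactant end of the path, in electronic energy, in the gas phase, on geometries optimised at B3LYP-D3(BJ)/def2-SVP. This step's barrier is 85.3 kcal/mol at B3LYP-D3(BJ)/def2-SVP and 87.9 kcal/mol at ωB97M-V/def2-TZVP: it moves by +2.6 kcal/mol. Its class, 106 steps computed alike, has a median of +2.6 kcal/mol for that change, with eight of ten from +1.9 kcal/mol to +5.4 kcal/mol: this step lies inside that span. Here the allowance outweighs the class's median move, +2.6 kcal/mol; the barrier at ωB97M-V/def2-TZVP of a next step computed alike is estimated by its barrier at B3LYP-D3(BJ)/def2-SVP with the class's median added, give or take 2.8 kcal/mol: the sum lay that near in eight of ten or more of the steps counted. With nothing added this step's barriers at B3LYP-D3(BJ)/def2-SVP and at ωB97M-V/def2-TZVP lie 2.6 kcal/mol apart; adding the median gives 87.9 kcal/mol and leaves 0.0 kcal/mol: within the allowance. This step is one of the 106 steps counted.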